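In the reaction `FC(F)[CH2:8][OH:3].Fc1ccccc1C[CH:4]=[O:9]>>FC(F)[CH:8]=[O:3].Fc1ccccc1C[CH2:4][OH:9]`, the reacting carbon C8 of the alcohol bears O3 and H8 and is bonded to a difluoromethyl group, while H3 sits on O3. The reacting carbon C4 of the carbonyl compound bears O9 and is bonded to a methylene group, and that methylene group carries a phenyl ring with one fluorine ortho to the point of attachment. As drawn, from left to right, this step is an uncatalysed transfer of two hydrogens from an alcohol to a carbonyl group. Four bonds are drawn as changing: H8-C4 and H3-O9 form, while H8-C8 and O3-H3 break. In the same step C8-O3 rises to a double bond and C4-O9 drops to a single bond.

The forecaster reasoned that the difluoromethyl group would make the proton on O3 eager to leave toward O9. The forecaster argued that this group would also make H8 reluctant to depart from C8. The forecaster concluded that the O3-H3 change would run ahead of the H8-C4 change. The forecaster pictured a climb in two stages, with O3-H3 and H3-O9 carrying the first and H8-C4 carrying the second. The forecaster judged that the product carbonyl next to the fluorinated carbon would make the step uphill, so the transition state should sit late. The forecaster reasoned that a cyclic transfer without acid or base assistance would demand much energy, and that the fluorines near C8 would add a penalty.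

Energies are given in electronic energy at B3LYP-D3(BJ)/def2-SVP in the gas phase and a barrier is counted from the complex of the two partners, unless something else is named. Throughout, by bond order is meant the Wiberg bond order in the IAO basis. The path is best followed through the hydrogens H8 and H3. For these two atoms, at 6% of the stretch of the path in which the bonds change, the electronic energy at B3LYP-D3(BJ)/def2-SVP in the gas phase is 14.4 kcal/mol above the complex of the two partners, with H8-C4 at 1.83 Å (bond order 0.06), H3-O9 at 1.55 Å (0.14), H8-C8 at 1.11 Å (0.87), O3-H3 at 0.98 Å (0.73).

Where does the transition state lie on this stretch? The transition state comes at 41% of the stretch of the path in which the bonds change. Around H8 and H3, at 41% of the stretch of the path in which the bonds change, the electronic energy at B3LYP-D3(BJ)/def2-SVP in the gas phase is 34.4 kcal/mol above the complex of the two partners, with H8-C4 at 1.36 Å (bond order 0.45), H3-O9 at 1.13 Å (0.51), H8-C8 at 1.34 Å (0.47), O3-H3 at 1.27 Å (0.36). For the transition state itself, the calculation gives a barrier of 39.6 kcal/mol above the complex of the two partners, in electronic energy at ωB97M-V/def2-TZVP//B3LYP-D3(BJ)/def2-SVP in the gas phase. The path's own figure is a barrier of 34.4 kcal/mol above the complex of the two partners, in electronic energy at B3LYP-D3(BJ)/def2-SVP in the gas phase. The blind forecast of 38.0 kcal/mol for the barrier in electronic energy above the complex of the two partners at B3LYP-D3(BJ)/def2-SVP in the gas phase proved 3.6 kcal/mol too high.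

And how do the bonds relate along the path: together or one after the other? Along the path H3-O9 and H8-C4 change together. As for the sequence, the blind forecast that O3-H3 would change before H8-C4 along the path stays open: the calculation does not settle it. The blind forecast that the transition state would be late does not hold: the four forming and breaking bonds have made 52% of their change in bond order at the transition state, on average: by that measure (under 40% early, over 60% late) it is central; where it lies on the way, in per cent of the stretch, is another measure. On the shape of the profile, the blind forecast that the path would run in two stages does not hold: the path has a single stage.

At 41% of the stretch of the path in which the bonds change, the path is not yet at its end: the energy there lies 20.8 kcal/mol above the minimum at the product end of the path. The calculation arrives at a 13.6 kcal/mol reaction energy between the minima at the two ends of the path, in electronic energy at B3LYP-D3(BJ)/def2-SVP in the gas phase.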